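`F[B:2](F)[CH2:8]/[CH:3]=[CH:7]/c1ccncc1`

Start with what sits where. B2 carries two fluorines and is bonded to C8, a methylene end. C8 is joined to C3, C3 is double-bonded to C7, and C7 carries the pyridyl ring. The reaction as drawn: `F[B:2](F)[CH2:8]/[CH:3]=[CH:7]/c1ccncc1>>F[B:2](F)[C@@H:7](c1ccncc1)[CH:3]=[CH2:8]`. On the right B2 sits on C7, next to the ring, and C8 has become the terminal carbon of a vinyl group. B2-C7 forms and B2-C8 breaks. C8-C3 rises to a double bond and C3-C7 drops to a single bond. The step drawn here, read from left to right, is a 1,3-borotropic shift of an allylboron compound.

Barrier first. The forecaster pictured the empty p orbital on boron reaching over the allyl pi system. It reasoned that the two fluorines would blunt the Lewis acidity of boron by donating into that orbital. It also reasoned that the bridging transition structure would then be less stabilised and the barrier pushed up. The pyridyl ring on C7 was thought to add a little more, since it should pull density from the vinyl carbon.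

For the energy of the step, the forecaster reasoned that the reactant would enjoy conjugation of its alkene with the ring, while the product would have only an isolated vinyl group. It expected some compensation from the carbon-boron bond on the more substituted carbon. The forecaster concluded that the lost conjugation would outweigh this, so the step should be uphill.

Here the level is ωB97M-V/def2-TZVP//B3LYP-D3(BJ)/def2-SVP in the gas phase, energies are told in electronic energy and a barrier is measured from the reactant at its lowest located minimum, save where something else is named. The calculation gives a 31.9 kcal/mol barrier at ωB97M-V/def2-TZVP//B3LYP-D3(BJ)/def2-SVP in the gas phase, in electronic energy, above the reactant at its lowest located minimum. The blind forecast of 22.0 kcal/mol for the barrier in electronic energy above the reactant at its lowest located minimum at ωB97M-V/def2-TZVP//B3LYP-D3(BJ)/def2-SVP in the gas phase proved 9.9 kcal/mol too low.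

A second starting point is worth writing down: the same saddle point also carries a 31.3 kcal/mol barrier at ωB97M-V/def2-TZVP//B3LYP-D3(BJ)/def2-SVP in the gas phase, in electronic energy, above the minimum at the reactant end of the path.

Now the level. One set of structures, the saddle point and the minima on both sides as optimised at B3LYP-D3(BJ)/def2-SVP, gives a barrier in electronic energy above the reactant at its lowest located minimum in the gas phase of 32.8 kcal/mol at B3LYP-D3(BJ)/def2-SVP, 30.3 kcal/mol at PBE0-D3(BJ)/def2-TZVP, 32.9 kcal/mol at ωB97X-D/def2-TZVP and 31.9 kcal/mol at ωB97M-V/def2-TZVP. Two shifts to note for later. With B3LYP-D3(BJ)/def2-SVP as the reference, PBE0-D3(BJ)/def2-TZVP//B3LYP-D3(BJ)/def2-SVP gives a barrier, counted from the reactant at its lowest located minimum, that is 2.5 kcal/mol lower, in electronic energy in the gas phase. Then, with B3LYP-D3(BJ)/def2-SVP as the reference, ωB97X-D/def2-TZVP//B3LYP-D3(BJ)/def2-SVP moves the barrier, counted from the reactant at its lowest located minimum, by no more than 0.1 kcal/mol, in electronic energy in the gas phase: the two values count as about the same.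

Last, where the step leads. The step ends at a 5.4 kcal/mol reaction energy at ωB97M-V/def2-TZVP//B3LYP-D3(BJ)/def2-SVP in the gas phase, in electronic energy, between the reactant and the product, each at its lowest located minimum. The blind forecast of 4.0 kcal/mol for the reaction energy in electronic energy between the reactant and the product, each at its lowest located minimum at ωB97M-V/def2-TZVP//B3LYP-D3(BJ)/def2-SVP in the gas phase proved 1.4 kcal/mol too low, which counts as a hit. The path itself has a 5.0 kcal/mol reaction energy at ωB97M-V/def2-TZVP//B3LYP-D3(BJ)/def2-SVP in the gas phase, in electronic energy, between the minima at the two ends of the path. The same two minima carry a 6.6 kcal/mol reaction energy at B3LYP-D3(BJ)/def2-SVP in the gas phase, in electronic energy, between the minima at the two ends of the path.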